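Read from the structures, `Fc1ccc([C@@:6]23O[C@@H:8]([CH:3]=[CH:7]2)[C:9](C(F)(F)F)=[C:5]3C(F)(F)F)cc1>>Fc1ccc(-[c:6]2o[cH:8][c:9](C(F)(F)F)[c:5]2C(F)(F)F)cc1.[CH:7]#[CH:3]` has a para-fluorophenyl group on bridgehead C6, a hydrogen on bridgehead C8, a trifluoromethyl group on each of C5 and C9, and one hydrogen on each of C3 and C7. The step drawn here, read from left to right, is a retro-Diels-Alder loss of an alkyne from a 7-oxanorbornadiene to a furan.

The reactant is a bicycle. A six-membered carbocycle runs through C6, C7, C3, C8, C9 and C5, and an oxygen atom bridges C6 and C8, which closes two five-membered rings that share that oxygen. Each of these rings holds one carbon-carbon double bond: C3-C7 in one, C5-C9 in the other. C3-C7 carries hydrogens alone, whereas C5-C9 is tetrasubstituted, with its two trifluoromethyl groups and its links to the bridgeheads. C6 is a quaternary carbon, bound to the aryl ring, the oxygen, C5 and C7. C8 is bound to its hydrogen, the oxygen, C3 and C9.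

Two bonds break in this step: C6-C7 and C8-C3. These are the two single bonds that tie the C3-C7 unit to the bridgeheads. That unit leaves as the two-carbon alkyne, with C3-C7 now a triple bond and a hydrogen on each carbon. The ring of the oxygen, C6, C5, C9 and C8 remains as the furan: C6-C5 and C9-C8 each rise to a double bond, C5-C9 drops to a single bond, C6 keeps the aryl ring as its substituent and C8 its hydrogen.

Geometries from B3LYP-D3(BJ)/def2-SVP; on them electronic energies in the gas phase, barriers from the reactant at its lowest located minimum. Between M06-2X/def2-TZVP and ωB97M-V/def2-TZVP this step's barrier moves by +4.4 kcal/mol: from 35.3 kcal/mol to 39.7 kcal/mol. The class's own record, 153 steps computed alike: a median move of +3.8 kcal/mol, eight of ten from +3.4 kcal/mol to +4.3 kcal/mol: this step lies over the upper end of that span. A next step of this class computed alike: its barrier at M06-2X/def2-TZVP plus the class's median, give or take 0.5 kcal/mol, is what to expect at ωB97M-V/def2-TZVP: it held in eight of ten or more of these steps. Held against this step: the sum, 39.1 kcal/mol, lies 0.6 kcal/mol from the barrier at ωB97M-V/def2-TZVP, 39.7 kcal/mol: outside the allowance.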